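`c1ccc(-c2ccccc2[C:1]2=[CH:7][C:6](=[O:10])[C:3](=[O:9])[O:4]2)cc1`

The bonds to watch are O4-C3 and C3-C6, the two that break in this reaction: `c1ccc(-c2ccccc2[C:1]2=[CH:7][C:6](=[O:10])[C:3](=[O:9])[O:4]2)cc1>>c1ccc(-c2ccccc2[C:1]([CH:7]=[C:6]=[O:10])=[O:4])cc1.[C-:3]#[O+:9]`. The step drawn here, read from left to right, is a loss of carbon monoxide from a furan-2,3-dione to an alpha-oxoketene.

The starting material `[O:10]=[C:6]1[CH:7]=[C:1](c2ccccc2-c2ccccc2)[O:4][C:3]1=[O:9]` has one ring with five members. Going round it from the ring oxygen, the atoms are O4, C1, C7, C6 and C3. O4 is bonded to C1 and to C3. C1 and C7 share the one carbon-carbon double bond of the ring. C6 and C3 stand next to each other, and each carries a carbonyl oxygen outside the ring: O10 on C6 and O9 on C3. C3 has three neighbours, O4, C6 and O9, and the two bonds that break are its two ring bonds. C3 and O9 end up as a molecule of two atoms, carbon monoxide `[C-:3]#[O+:9]`, in which C3-O9 is a triple bond.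

Outside the ring, C7 bears one hydrogen and C1 bears an aryl group: a benzene ring joined to C1, with a phenyl group on the ring carbon next to that join. No bond of that group changes.

The organic product `[O:10]=[C:6]=[CH:7][C:1](=[O:4])c1ccccc1-c1ccccc1` is an open chain. O4-C1 rises to a double bond, and C1 is now a ketone carbon bearing the aryl group. C7-C1 drops to a single bond. C6-C7 rises to a double bond, and C6 now has C7 and O10 as its only neighbours, which gives the ketene unit at the end of the chain.

Geometries from B3LYP-D3(BJ)/def2-SVP; on them electronic energies in the gas phase, barriers from the reactant at its lowest located minimum. From B3LYP/def2-SVP to B3LYP-D3(BJ)/def2-SVP this step's barrier goes from 29.1 kcal/mol to 28.6 kcal/mol: by -0.5 kcal/mol. Of its class 219 steps are computed alike: for them that move has a median of -0.5 kcal/mol, and eight of ten lie between -1.0 kcal/mol and -0.2 kcal/mol: this step lies inside that span. A small median move, -0.5 kcal/mol: on a next step of this class computed alike allow for 0.5 kcal/mol around the barrier at B3LYP/def2-SVP with the median added: so near the sum came to the barrier at B3LYP-D3(BJ)/def2-SVP in eight of ten or more of these steps. On this step itself 29.1 kcal/mol with the median added gives 28.6 kcal/mol, 0.0 kcal/mol from the 28.6 kcal/mol at B3LYP-D3(BJ)/def2-SVP: within that allowance.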